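Two bonds have to be made in `C/[N+:1]([CH2-:9])=[CH:2]/[C:4](C)=O.COC[C:3]#[C:6]C>>COC[C:3]1=[C:6](C)[C@H:2]([C:4](C)=O)[N:1](C)[CH2:9]1`: C2-C6 and C9-C3. No bond is drawn as lost entirely. C6-C3, a triple bond on the left, stands as a double bond on the right, and N1-C2 drops from a double bond to a single bond. As drawn, from left to right, this step is a 1,3-dipolar cycloaddition of an azomethine ylide to an alkyne. On the left, C2 carries the acetyl group, N1 a methyl group and C9 two hydrogens; C3 carries the methoxymethyl group and C6 a methyl group. The drawn product holds a five-membered ring of N1, C2, C6, C3 and C9.

The saddle point and the minima on both sides were optimised at B3LYP-D3(BJ)/def2-SVP, and at the optimised saddle point the acetyl carbonyl group is s-cis to the reacting N1-C2 double bond. Every other level here is a single point on those geometries. What does each of those levels do to the barrier? How high does the barrier then stand? And what becomes of the reaction energy? Here the level is B3LYP-D3(BJ)/def2-SVP in the gas phase, energies are told in electronic energy and a barrier is measured from the separated molecules, save where something else is named.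

A change of basis set alone comes ahead of any change of functional. Set against B3LYP-D3(BJ)/def2-SVP, B3LYP-D3(BJ)/6-31G(d)//B3LYP-D3(BJ)/def2-SVP lowers the barrier, counted from the separated molecules, by 1.3 kcal/mol; both barriers are in electronic energy in the gas phase. Next stands another functional on that same basis set: set against B3LYP-D3(BJ)/def2-SVP, M06-2X/6-31G(d)//B3LYP-D3(BJ)/def2-SVP moves the barrier, counted from the separated molecules, by 0.9 kcal/mol: the two values count as about the same; both barriers are in electronic energy in the gas phase. Another functional on another basis set closes the series: set against B3LYP-D3(BJ)/def2-SVP, ωB97X-D/def2-TZVP//B3LYP-D3(BJ)/def2-SVP raises the barrier, counted from the separated molecules, by 5.1 kcal/mol; both barriers are in electronic energy in the gas phase.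

Now the barriers themselves, in the same order. In the calculation, the level of the geometry carries a barrier that comes to 3.2 kcal/mol above the separated molecules, in electronic energy at B3LYP-D3(BJ)/def2-SVP in the gas phase. The next level in the series carries a barrier that comes to 1.9 kcal/mol above the separated molecules, in electronic energy at B3LYP-D3(BJ)/6-31G(d)//B3LYP-D3(BJ)/def2-SVP in the gas phase. The same saddle point also has a barrier that comes to 9.6 kcal/mol above the complex of the two partners, in electronic energy at B3LYP-D3(BJ)/6-31G(d)//B3LYP-D3(BJ)/def2-SVP in the gas phase. Keep basis-set superposition in mind: with a double-zeta basis, partners that sit close use each other's basis functions, so the complex and the saddle point both come out a few kcal/mol too low relative to the separated molecules. Two levels remain. The next one gives a barrier that comes to 4.1 kcal/mol above the separated molecules, in electronic energy at M06-2X/6-31G(d)//B3LYP-D3(BJ)/def2-SVP in the gas phase. The end of the series gives a barrier that comes to 8.3 kcal/mol above the separated molecules, in electronic energy at ωB97X-D/def2-TZVP//B3LYP-D3(BJ)/def2-SVP in the gas phase.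

Now the reaction energies, for the same two sides and in the same order of levels. The calculation opens with a reaction energy of -68.8 kcal/mol between the separate, relaxed molecules of the two sides, in electronic energy at B3LYP-D3(BJ)/def2-SVP in the gas phase. Next in the series stands a reaction energy of -70.5 kcal/mol between the separate, relaxed molecules of the two sides, in electronic energy at B3LYP-D3(BJ)/6-31G(d)//B3LYP-D3(BJ)/def2-SVP in the gas phase. After it comes a reaction energy of -74.6 kcal/mol between the separate, relaxed molecules of the two sides, in electronic energy at M06-2X/6-31G(d)//B3LYP-D3(BJ)/def2-SVP in the gas phase. The series ends with a reaction energy of -70.6 kcal/mol between the separate, relaxed molecules of the two sides, in electronic energy at ωB97X-D/def2-TZVP//B3LYP-D3(BJ)/def2-SVP in the gas phase.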